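`C=[C:1]([C:6](C)=[O:3])[CH:7](C)C`

As drawn, three groups sit on C1: a terminal methylene joined by a double bond, an isopropyl group attached through its methine carbon C7, and an acetyl group attached through its carbonyl carbon C6, whose oxygen is O3. The drawing of the step is `C=[C:1]([C:6](C)=[O:3])[CH:7](C)C>>C=[C:1]=[C:6](C)[O:3][CH:7](C)C`. In this step, as in every member of its class, a carbon-oxygen bond forms, a carbon-carbon bond breaks, a carbon-carbon single bond becomes a double bond and a carbon-oxygen double bond becomes a single bond; the members are steps that start from one molecule, all from two public data sets and recomputed here. The sorting looks at the changing bonds and at which of them share an atom, at nothing beyond in the molecule; the members hold up to 10 non-hydrogen atoms.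

What is the reactant? It is an open-chain methyl ketone with the alkene carbon C1 next to the carbonyl group, and it holds no ring. C1 and C6 carry no hydrogen, while C7 carries one hydrogen and two methyl groups. Reactant and product are neutral isomers.

Which bonds change, and between which atoms? C7-C1 breaks. C7-O3 forms, joining the isopropyl carbon to the carbonyl oxygen. C6-C1 rises to a double bond, and C6-O3 drops to a single bond.

Which atoms make up the ring at the saddle point? C1, C6, O3 and C7 are the reacting atoms, and there they form a ring of four atoms.

What is new in the product? It is an allene: C1 now bears two double bonds, and O3 is an ether oxygen between C6 and the isopropyl carbon C7.

One level throughout, B3LYP-D3(BJ)/def2-SVP, gas phase, geometries and harmonic frequencies included; in this class one molecule passes through the saddle point; each barrier is taken from the minimum at the reactant end of the path. Vibrations keep half a quantum each even at absolute zero: the zero-point energy; its change on the way to the saddle point goes into the barrier. This step's barrier is 92.8 kcal/mol in electronic energy and 88.7 kcal/mol with zero-point energy: a correction of -4.1 kcal/mol. 244 steps counted for the class: a median correction of -2.4 kcal/mol, four in five between -3.3 kcal/mol and -1.3 kcal/mol; this step's correction lies under that range. With 2.4 kcal/mol taken off, the electronic barrier met the barrier with zero-point energy within 1.1 kcal/mol in at least four of five counted steps; the same serves for a further step of the class. Applied here the rule yields 90.4 kcal/mol, the calculation 88.7 kcal/mol; that leaves 1.7 kcal/mol, which is outside the margin.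

How often such an estimate holds was counted on some computed cases of the class; for further cases it may hold less often.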